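`O=[C:7]1[CH:3]=[C:8](C(F)(F)F)[C@@H:5]1c1ccoc1`

C7-C5 breaks in this step, C7-C3 rises to a double bond, C8-C5 rises to a double bond, and C3-C8 drops to a single bond. Those four bonds make up the whole of the change as drawn, and every other bond in the molecule keeps its drawn form.

The reactant, `O=C1C=C(C(F)(F)F)[C@@H]1c1ccoc1`, is a four-membered carbocycle with a ketone carbonyl in the ring. Its labelled form is `O=[C:7]1[CH:3]=[C:8](C(F)(F)F)[C@@H:5]1c1ccoc1`. C7 is the carbonyl carbon, carries the oxygen and has C3 and C5 as its ring neighbours. C3 bears one hydrogen and stands in the ring double bond with C8. C8 carries the trifluoromethyl group. C5 bears one hydrogen and the furan substituent, and it is the one stereogenic centre drawn in the reactant. The furan is a five-membered ring that holds one oxygen, and it is attached through a ring carbon one atom removed from that oxygen. The bond that is lost therefore joins the carbonyl carbon to the carbon that carries the furan, and the trifluoromethyl group stands on the ring atom next to that furan-bearing carbon.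

The product, `O=C=C/C(=C\c1ccoc1)C(F)(F)F`, is an open chain, and the four-membered ring is gone. The whole step is `O=[C:7]1[CH:3]=[C:8](C(F)(F)F)[C@@H:5]1c1ccoc1>>O=[C:7]=[CH:3]/[C:8](C(F)(F)F)=[CH:5]\c1ccoc1`. The chain runs from the oxygen through C7 and C3 to C8 and C5. The oxygen stays on C7, which stands at the cumulated end of the chain, and C3 keeps its hydrogen. The trifluoromethyl group stays on C8, now an interior carbon of the chain. C5 keeps its hydrogen and the furan at the far end, and the furan ring is unchanged as drawn. C5 is no longer a stereogenic centre, and the stereogenic unit of the product is the double bond drawn at C5.

For this reaction's class there is a card, counted over 59 reactions that we computed ourselves; as drawn, each is an electrocyclic ring opening of a cyclobutenone to a vinylketene, and each has a path that joins its two ends; all of them are computed here along the path that forms the new stereogenic double bond in the (E) form, and have an aryl or hetaryl group as their varied group. A barrier counts from the minimum at the reactant end of the path; all energies are electronic, at ωB97M-V/def2-TZVP//B3LYP-D3(BJ)/def2-SVP in the gas phase. On the card the middle eight tenths of the barriers run from 24.1 kcal/mol to 37.2 kcal/mol, around a median of 29.2 kcal/mol. The card's test on itself: each member is left out in turn and given the median of the others; the mean absolute error is 4.5 kcal/mol, and 20% of the estimates lie within two kcal/mol. Made without this reaction, the estimate is 29.1 kcal/mol. The barrier from the calculation itself is 29.7 kcal/mol. Against the card's middle eight tenths this barrier lies inside the span. The estimate is 0.6 kcal/mol too low; this miss is smaller than the card's mean error, 4.5 kcal/mol. At the saddle point, C7-C5: between 2.11 Å and 2.17 Å in eight of ten of the card's reactions, 2.13 Å by the card's estimate, 2.12 Å in the calculation. Judged by how far the bond changes have come, the transition state is central.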